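`C=[C:4]([NH:1]C)[C:7](C)(C)[C:2]#N`

Start with what is drawn. C4 carries a methylene end by a double bond and also the nitrogen N1, which bears one hydrogen and a methyl group. Right next to C4 stands C7, a quaternary carbon with two methyl groups and a cyano group, and the carbon of that cyano group is C2. So the nitrogen and the cyano group sit on neighbouring carbons, with C7-C4 as the single bond between them. The reaction as drawn is `C=[C:4]([NH:1]C)[C:7](C)(C)[C:2]#N>>C=[C:4]=[C:7](C)C.C[NH:1][C:2]#N`.

Reading across the arrow, two bonds break, C7-C2 and N1-C4, and N1-C2 forms. C7-C4 rises to a double bond, which leaves C4 as the central carbon of an allene and C7 as the end with the two methyl groups. N1 keeps its hydrogen and its methyl group and now holds the cyano group, so the second product is methylcyanamide. The triple bond of the cyano group is drawn on both sides of the arrow. One molecule becomes two. The atoms N1, C2, C7 and C4 are the reacting atoms, and at the transition state they form a ring of four.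

What should happen here, going by the structures alone? The forecaster reasoned that N1 would push electron density into C4. It reasoned that positive character at C7 would be stabilized by that push and by the two methyl groups once the cyano group began to slip away, but it was probably mistaken about the push: N1 would sit on the middle carbon of an allyl cation, where its lone pair cannot take up the charge by direct resonance. The forecaster reasoned that the linear cyano unit could pivot its carbon toward the nitrogen lone pair. The forecaster expected C7-C2 to lengthen at the outset and the cyano carbon to slide over to N1, with N1-C4 still largely intact. The forecaster argued that the gain of the allene and the strong nitrogen-cyano bond would drive the release of N1-C4 only afterwards. The forecaster concluded that N1-C2 would change before N1-C4. The forecaster reasoned that the height of the barrier would be set by a strong carbon-carbon bond breaking in a four-center arrangement. The transition state should sit around the middle of the path. The forecaster expected the path to run in two stages: the cyano group detaching and being captured, then the fragmentation.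

Now the molecule itself, point by point along the path. The level is B3LYP-D3(BJ)/def2-SVP in the gas phase and the energies are given in electronic energy, unless something else is named; a barrier is counted from the minimum at the reactant end of the path. Bond orders are Wiberg bond orders in the IAO basis and charges are IAO charges. Three bonds are worth following along the way: N1-C2, C7-C2 and N1-C4. The thing to read at each point is the length and bond order of each, beside the energy. In the calculation, at 26% of the stretch of the path in which the bonds change the electronic energy at B3LYP-D3(BJ)/def2-SVP in the gas phase is 42.8 kcal/mol above the minimum at the reactant end of the path, with N1-C2 at 1.95 Å (bond order 0.23), C7-C2 at 1.50 Å (0.97), N1-C4 at 1.47 Å (0.98).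

Do the bonds change together or one after the other? Along the path N1-C2 changes before C7-C2. The pair with the nitrogen in common is the next thing to ask about. The blind forecast that N1-C2 would change before N1-C4 along the path has the numbers leaning for it: they put N1-C2 ahead, though not by enough on every measure for a firm call. As for the shape of the path, the forecast that the path would run in two stages does not hold: along the path the bonds change in one stage.

Where does the transition state lie? The transition state comes at 69% of the stretch of the path in which the bonds change. The blind forecast that the transition state would be central does not hold: judged by how far the bond changes have come, the transition state is late. The next thing to look at is the same three bonds at the top of the climb. At 69% of the stretch of the path in which the bonds change the electronic energy at B3LYP-D3(BJ)/def2-SVP in the gas phase is 89.0 kcal/mol above the minimum at the reactant end of the path, with N1-C2 at 1.47 Å (bond order 0.90), C7-C2 at 1.74 Å (0.61), N1-C4 at 2.09 Å (0.38). The guess that C7-C2 would lengthen first, with N1-C4 still largely intact, does not hold: here N1-C4 has broken further than C7-C2. At 69% of that stretch the path is not yet at its end: the energy there lies 55.8 kcal/mol above the minimum at the product end of the path. The step carries a 33.2 kcal/mol reaction energy in electronic energy between the minima at the two ends of the path at B3LYP-D3(BJ)/def2-SVP in the gas phase.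

How high is the climb from the reactant end? The calculation gives a barrier in electronic energy above the minimum at the reactant end of the path at B3LYP-D3(BJ)/def2-SVP in the gas phase that comes to 89.0 kcal/mol. Right beside it stands a barrier in electronic energy above the minimum at the reactant end of the path at ωB97M-V/def2-TZVP//B3LYP-D3(BJ)/def2-SVP in the gas phase that comes to 96.4 kcal/mol. For the height, the blind forecast of 42.0 kcal/mol for the barrier in electronic energy above the minimum at the reactant end of the path at B3LYP-D3(BJ)/def2-SVP in the gas phase lies 47.0 kcal/mol under the calculated value.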